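Student: Here is a step, `[F:8][C:5][F:1].CCOC(C)(C)[C:3]#[CH:2]>>CCOC(C)(C)[C:3]1=[CH:2][C@:5]1([F:8])[F:1]`, so how high is the climb, and what does the transition state look like?

Tutor: Let us go through it patiently, starting with a forecaster who saw only the structures. On seeing them, the forecaster thought that the lone pairs of the two fluorines would stabilise the carbene carbon C5 by feeding its empty p orbital.

Before we follow that thought further, let us put a name to what is drawn. The step drawn here, read from left to right, is an addition of a singlet carbene to an alkyne (a cyclopropene forms). Also, partner A is `[F:8][C:5][F:1]`, which bears F1, C5 and F8, and partner B is `[CH:2]#[C:3]C(C)(C)OCC`, which bears C2 and C3.

You can read the rest off the drawing yourself. C5 carries the two fluorines. C2 is the terminal carbon with its hydrogen, and C3 carries a quaternary carbon with two methyl groups and an ethoxy group. The new bonds are C5-C2 and C5-C3, and a three-membered ring closes from C2, C3 and C5. The triple bond C2-C3 becomes the double bond of that ring.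

Now back to the forecaster. The forecaster reasoned that the stabilisation should make this carbene less reactive than most carbenes. It argued that an addition to a multiple bond would therefore have to pass a barrier. The forecaster argued that an alkyne should be a poorer partner than an alkene for such a carbene, since its pi bond would be held more tightly. It expected the three-membered ring of the product to add to the cost. The forecaster inferred a figure for the free-energy barrier from these points.

The position of the saddle point came next. The forecaster reasoned that a stabilised carbene closing a three-membered ring should reach its transition state later than a reactive carbene would. It concluded that the transition state would be central.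

Then came the shape of the approach. The forecaster reasoned that the large group on C3 would steer the carbene toward the terminal carbon C2. It expected an asymmetric approach, with the bond from C5 to C2 shorter at the transition state than the bond from C5 to C3. The forecaster guessed a length for each of these two bonds.

Now to the calculation, one item at a time, and we begin with the geometry, where no energy is needed yet. The optimised saddle point has a C5-C2 distance of 2.52 Å at the transition state. The forecast of 2.20 Å for C5-C2 is 0.32 Å shorter than the calculated value. The same structure has a C5-C3 distance of 1.95 Å. The forecast of 2.50 Å for C5-C3 is 0.55 Å longer than the calculated value. The forecast that C5-C2 would be the shorter new bond does not hold: C5-C3 is the shorter at this saddle point. For scale, the finished ring has a C5-C2 distance of 1.45 Å at the product end of the path and a C5-C3 distance of 1.45 Å.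

How far have the bonds come at the saddle point? By bond order is meant the Wiberg bond order in the IAO basis, by charge the IAO charge, at B3LYP-D3(BJ)/def2-SVP. The two new bonds carry a bond order of 0.35 for C5-C2 at the transition state and a bond order of 0.42 for C5-C3. The computed structure also has a bond order of 2.47 for C2-C3, a bond order of 1.05 for F8-C5 and a bond order of 1.05 for C5-F1. C5-C2 stands at 33% of its change in bond order, and C5-C3 stands at 41% of its change in bond order. On average the two forming bonds stand at 37% of their change in bond order, with a synchronicity of 0.89 at the transition state. The blind forecast that the transition state would be central does not hold: the saddle point is early. Along the path the bonds change in one stage.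

Look at the three reacting carbons next, each at both points of the path. C5 carries a charge of 0.35 e on C5 at the reactant end of the path, then a charge of 0.33 e on C5 at the transition state. C2 carries a charge of -0.24 e on C2 at the reactant end of the path, then a charge of -0.18 e on C2 at the transition state. C3 carries a charge of -0.04 e on C3 at the reactant end of the path, then a charge of -0.01 e on C3 at the transition state.

That leaves the energies. Unless something else is named, an energy here is a free energy (harmonic, 1 M) at ωB97X-D/def2-TZVP on geometries from B3LYP-D3(BJ)/def2-SVP in the gas phase, and a barrier is counted from the separated molecules. The whole step comes with a reaction energy of -40.1 kcal/mol in free energy (harmonic, 1 M) between the separate, relaxed molecules of the two sides at ωB97X-D/def2-TZVP//B3LYP-D3(BJ)/def2-SVP in the gas phase.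

Now let us take the saddle point apart. The calculation counts 0.6 kcal/mol of electronic energy to distort partner A into its transition-state shape at B3LYP-D3(BJ)/def2-SVP in the gas phase. Its count for the other molecule is 6.9 kcal/mol of electronic energy to distort partner B into its transition-state shape at B3LYP-D3(BJ)/def2-SVP in the gas phase. Between the pair stands an electronic interaction energy of -2.7 kcal/mol between the two distorted partners at the transition state at B3LYP-D3(BJ)/def2-SVP in the gas phase.

We can now answer your question about the climb. The bare electronic picture offers a barrier in electronic energy above the separated molecules at B3LYP-D3(BJ)/def2-SVP in the gas phase that comes to 4.9 kcal/mol. Your answer, then, is a barrier in free energy (harmonic, 1 M) above the separated molecules at ωB97X-D/def2-TZVP//B3LYP-D3(BJ)/def2-SVP in the gas phase that comes to 20.6 kcal/mol. The blind forecast of 22.0 kcal/mol for the barrier in free energy (harmonic, 1 M) above the separated molecules at ωB97X-D/def2-TZVP//B3LYP-D3(BJ)/def2-SVP in the gas phase lies 1.4 kcal/mol over the calculated value and counts as a hit.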